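Start with what you can read off the drawing, `[H]/N=[C:8](/C)[NH:4]/[C:3](N)=[N:5]/C>>[H]/N=[C:8](/C)[N:5](C)/[C:3](N)=[N:4]/[H]`: C8 carries a methyl group and a doubly bonded nitrogen with one hydrogen, and C3 carries an amino group. The steps classed with this one are steps that start from one molecule, taken from a public data set and computed anew; they share one pattern of bonds with it: a carbon-nitrogen bond forms, a carbon-nitrogen bond breaks, a carbon-nitrogen single bond becomes a double bond and a carbon-nitrogen double bond becomes a single bond. The sorting looks at the changing bonds and at which of them share an atom, at nothing beyond in the molecule; the members hold up to 9 non-hydrogen atoms.

What is the reactant? It is a guanidine: C3 holds three nitrogens, namely the amino group, N4 by a single bond and N5 by a double bond. N5 bears a methyl group. N4 bears one hydrogen and links C3 to C8. C8 is an amidine carbon. Now count the atoms on both sides: they are the same, so you are looking at one isomer turning into another. Which bonds change? At C8, the new bond C8-N5 forms and N4-C8 breaks. At C3, N4-C3 rises to a double bond and C3-N5 drops to a single bond. Where do these four bonds meet? At the saddle point, C3, N4, C8 and N5 form a ring of four atoms. And the product? It is a guanidine at C3 once more, with N5 as the link between C3 and C8, bearing its methyl group, and N4 as the doubly bonded nitrogen with its one hydrogen.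

One level throughout, B3LYP-D3(BJ)/def2-SVP, gas phase, geometries and harmonic frequencies included; in this class one molecule passes through the saddle point; each barrier is taken from the minimum at the reactant end of the path. The energy that vibrations keep at absolute zero, the zero-point energy, differs between starting point and saddle point: that difference is added to the electronic barrier. -2.6 kcal/mol: that is the correction of this step, whose barrier is 44.5 kcal/mol in electronic energy and 41.9 kcal/mol with zero-point energy. -2.2 kcal/mol is the median correction over 76 of the class's steps, and -3.1 kcal/mol to -1.5 kcal/mol holds four in five of them; the step told here lies inside that range. On a further step of the class take 2.2 kcal/mol off the electronic barrier and keep a margin of 0.9 kcal/mol: that held in at least four of five counted steps. What the median correction gives here, 42.3 kcal/mol, misses the computed 41.9 kcal/mol by 0.4 kcal/mol: inside the margin.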